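`c1ccc([CH:8]=[N+:6]=[N-:1])cc1.[CH:7]#[CH:5]>>c1ccc([C@@H:8]2[N:6]=[N:1][CH:5]=[CH:7]2)cc1`

`C[Si](C)(C)[CH:8]=[N+:6]=[N-:1].[CH:7]#[CH:5]>>C[Si](C)(C)[C@@H:8]1[N:6]=[N:1][CH:5]=[CH:7]1`

The pair shown is made of two reactions of a single class: from left to right as drawn, a 1,3-dipolar cycloaddition of a diazo compound to an alkyne each time.

Both the phenyl member and the trimethylsilyl member start from the same alkyne, with C7 and C5 joined by a triple bond and one hydrogen on each carbon. Its partner on the left-hand side is a diazo compound, an open chain of C8, N6 and N1, with a double bond from C8 to N6, a double bond from N6 to N1, a formal positive charge on N6 and a formal negative charge on N1. The right-hand side of each reaction is one neutral molecule, a five-membered ring of C8, N6, N1, C5 and C7. This ring has two bonds that the left-hand side lacks, C8-C7 and N1-C5. No bond is lost outright. C8-N6 drops to a single bond, and C7-C5 stands as a double bond on the right-hand side. The two formal charges are gone. The one group that is changed sits on C8. In the phenyl member it is a phenyl ring, bonded through one ring carbon; in the trimethylsilyl member it is a silicon bearing three methyl groups. On both sides of each reaction this group stands directly on C8, an atom whose bonds change.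

Right-hand side less left-hand side, taken between the separate, relaxed molecules of the two sides: that is either member's reaction energy; two reaction energies within 1.0 kcal/mol of each other are too close to call; otherwise the more negative one is named as the lower; at neither level is a structure relaxed again: reactants and products stand as optimised at B3LYP-D3(BJ)/def2-SVP; only the level changes; the reaction energies stay electronic and in the gas phase.

The reaction energies at B3LYP-D3(BJ)/def2-SVP are -49.7 kcal/mol (the phenyl member) and -57.1 kcal/mol (the trimethylsilyl member); the difference comes to 7.4 kcal/mol, and the lower value belongs to the trimethylsilyl member.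

At ωB97M-V/def2-TZVP the phenyl member shows a reaction energy of -53.3 kcal/mol, the trimethylsilyl member one of -57.8 kcal/mol; the trimethylsilyl member's reaction energy is the lower of the two, by 4.5 kcal/mol.

On paper, the trimethylsilyl member's reaction forwards and the phenyl member's backwards add up to an exchange, whose energy is the trimethylsilyl member's reaction energy less the phenyl member's.

On going from B3LYP-D3(BJ)/def2-SVP to ωB97M-V/def2-TZVP the reaction energy of the phenyl member shifts by -3.6 kcal/mol, the one of the trimethylsilyl member by -0.7 kcal/mol: the difference goes from -7.4 kcal/mol to -4.5 kcal/mol, a change of 2.9 kcal/mol.

In this class, where 329 pairs of 315 reactions are counted, a pair's difference changes by a median of 0.5 kcal/mol, against 2.5 kcal/mol for a reaction energy alone, both as sizes; in eight pairs out of ten the change is 1.6 kcal/mol or less; a lower member can be named at B3LYP-D3(BJ)/def2-SVP in 261 pairs: at ωB97M-V/def2-TZVP the same member is lower in 236, the other in 6, and the call is too close in 19; this pair was itself counted.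

For a pair of the class that was not counted, carry the difference at B3LYP-D3(BJ)/def2-SVP over unchanged; eight times out of ten the difference at ωB97M-V/def2-TZVP lies within 1.6 kcal/mol of that; the ranking is kept in 236 of 261 ranked pairs; for a single reaction energy the median shift is 2.5 kcal/mol, two times the difference's 0.5 kcal/mol or more; the accuracy of either level is not what these counts test.

This pair: a change of 2.9 kcal/mol in the difference, outside the 1.6 kcal/mol that covers eight pairs in ten; at B3LYP-D3(BJ)/def2-SVP as at ωB97M-V/def2-TZVP, the lower reaction energy belongs to the trimethylsilyl member.

How often such an estimate holds was counted on some computed cases of the class; for further cases it may hold less often.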